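`CO[C:2]1=[CH:4][CH:8]=[CH:6][C@@H:3]1[SiH3:9]>>CO[C@@:2]1([SiH3:9])[CH:4]=[CH:8][CH:6]=[CH:3]1`

`O=C(C(F)(F)F)[C:2]1=[CH:4][CH:8]=[CH:6][C@@H:3]1[SiH3:9]>>O=C(C(F)(F)F)[C@@:2]1([SiH3:9])[CH:4]=[CH:8][CH:6]=[CH:3]1`

As drawn, from left to right, either reaction is a [1,5]-sigmatropic shift of a silyl group around a cyclopentadiene ring.

The single change between the two structures is the group on C2: the methoxy member carries a methoxy group there, bound through its oxygen, and the trifluoroacetyl member carries a trifluoroacetyl group, bound through its carbonyl carbon, which also bears a trifluoromethyl group. The rest of the two reactants is identical. Each reactant is a cyclopentadiene, a five-membered carbon ring with the atoms C2, C4, C8, C6 and C3 in that order. Its double bonds lie at C2-C4 and C8-C6, and C3 is the saturated ring carbon, bearing a hydrogen and the silyl group through Si9. In both reactions the new bond Si9-C2 forms and Si9-C3 breaks. Within the ring, C2-C4 and C8-C6 drop to single bonds, and C4-C8 and C3-C6 rise to double bonds. The varied group thus stands on C2, the ring atom of the forming bond, next to C3, the ring atom of the breaking bond. Each product is again a cyclopentadiene, with C2 as its saturated ring carbon, bearing both the silyl group and the varied group.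

A barrier means, for both members, the height above the reactant at its lowest located minimum; the numbers compared are electronic energies in the gas phase; two barriers that lie 1.0 kcal/mol or less apart count as too close to call; one set of geometries, from B3LYP-D3(BJ)/def2-SVP, serves both levels.

At B3LYP/def2-SVP the barrier is 21.9 kcal/mol for the methoxy member and 18.0 kcal/mol for the trifluoroacetyl member; the trifluoroacetyl member's is the lower by 3.9 kcal/mol.

At B3LYP-D3(BJ)/def2-SVP one finds a barrier of 20.9 kcal/mol for the methoxy member and of 17.2 kcal/mol for the trifluoroacetyl member: the two lie 3.7 kcal/mol apart, and the trifluoroacetyl member has the lower barrier.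

From B3LYP/def2-SVP to B3LYP-D3(BJ)/def2-SVP the methoxy member's barrier moves by -1.0 kcal/mol and the trifluoroacetyl member's by -0.8 kcal/mol; the gap, the trifluoroacetyl member's barrier less the methoxy member's, goes from -3.9 kcal/mol to -3.7 kcal/mol: a move of 0.2 kcal/mol.

Among 132 counted pairs that 107 reactions of the class form, the sizes of the moves have these medians: 0.8 kcal/mol for a barrier, 0.4 kcal/mol for a gap; for eight of ten gaps the move is 0.6 kcal/mol or less; where the gap is called at B3LYP/def2-SVP, in 102 pairs, the order holds at B3LYP-D3(BJ)/def2-SVP in 94, turns in none and is too close to call in 8; this pair is among those counted.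

Should a further pair of this class come up, the gap at B3LYP-D3(BJ)/def2-SVP is usually found within 0.6 kcal/mol of the gap at B3LYP/def2-SVP; against a gap's 0.4 kcal/mol, a barrier's own median move is 0.8 kcal/mol: twice as much or more; how true either level is lies outside these numbers.

The gap of this pair moves by 0.2 kcal/mol, which lies within the 0.6 kcal/mol of eight in ten; the trifluoroacetyl member has the lower barrier at B3LYP/def2-SVP and at B3LYP-D3(BJ)/def2-SVP alike: the order holds.

How often such an estimate holds was counted on some computed cases of the class; for further cases it may hold less often.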